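A: Start with what the forecaster could see. It had the reactant `C[C:7]([CH3:2])=[C:9](C)[NH:4][C:8](N)=O`, the two products `[H]/N=C(\C)C(=C)C` and `NC=O`, the list of bonds that change, and the name of the method. It had no geometry of the saddle point and no energy.

B: Then read me the drawing.

A: H2 sits on the methyl carbon C2. C2 is joined to C7, C7 carries a double bond to C9, C9 is bonded to N4, and N4 is bonded to the carbonyl carbon C8. C2-H2 breaks, C8-H2 forms, N4-C8 breaks. C2-C7 rises to a double bond, C9-C7 drops to a single bond, N4-C9 rises to a double bond. The reacting atoms H2, C2, C7, C9, N4 and C8 close a ring of six atoms at the transition state.

B: What did the forecaster make of the barrier?

A: The forecaster reasoned that a carbonyl carbon flanked by two nitrogen atoms would take up a hydrogen reluctantly. It reasoned that the bond from nitrogen to that carbon would be costly to break, since it should carry some double-bond character. The forecaster thought that the allylic position of the hydrogen and the conjugation in the developing imine would help somewhat. The barrier was expected to lie above that of plain hydrocarbon ene reactions.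

B: And the geometry?

A: The forecaster pictured the hydrogen roughly midway, with its old bond to carbon clearly stretched. It reasoned that the bond to nitrogen should be substantially opened, so that the carbonyl carbon could bend toward the incoming hydrogen. The forecaster judged that advanced breaking would balance partly made new bonds, and it concluded that the transition state would be central.

B: Now the optimised structure. Where is the hydrogen?

A: At the reactant minimum the calculation has C2-H2 at 1.10 Å at the reactant end of the path. The saddle point shows C2-H2 at 1.33 Å at the transition state. On that distance, the forecast of 1.35 Å for C2-H2 is 0.02 Å longer than the calculated value and counts as a hit.

B: What about the acceptor side of the hydrogen?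

A: There the structure has C8-H2 at 1.38 Å, on the way to C8-H2 at 1.11 Å at the product end of the path.

B: And the bond to nitrogen?

A: It starts with N4-C8 at 1.39 Å at the reactant end of the path, and the computed saddle point has N4-C8 at 2.05 Å at the transition state. The forecast of 1.95 Å for N4-C8 is 0.10 Å shorter than the calculated value and counts as a hit.

B: Lengths are one measure. How far have the bonds come in bond order?

A: A word on definitions: the bond orders are of Wiberg's kind, in the IAO basis and the charges are IAO charges, at B3LYP-D3(BJ)/def2-SVP. By that measure, C2-H2 has covered 47% of the way to its product bond order at the transition state, and C8-H2 has covered 47% of the way to its product bond order. For the third bond, N4-C8 has covered 68% of the way to its product bond order. The calculation adds that N4-C8 is further along than C2-H2 at the transition state.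

B: And the skeleton of the ring?

A: It shows C2-C7 with a bond order of 1.32 at the transition state, C9-C7 with a bond order of 1.36 and N4-C9 with a bond order of 1.46. As for the path, along the path the bonds change in one stage.

B: Do the charges move?

A: On nitrogen one finds N4 with a charge of -0.35 e at the reactant end of the path and N4 with a charge of -0.47 e at the transition state. The carbonyl carbon has C8 with a charge of 0.50 e at the reactant end of the path and C8 with a charge of 0.39 e at the transition state.

B: Where on the path does the saddle point stand, then?

A: On average the three forming and breaking bonds stand at 54% of their change in bond order. Regarding its position, the blind forecast that the transition state would be central holds: the saddle point is central.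

B: That leaves the energies. By what convention?

A: The convention is this: unless something else is named, an energy here is an electronic energy at ωB97M-V/def2-TZVP on geometries from B3LYP-D3(BJ)/def2-SVP in the gas phase, and a barrier is counted from the minimum at the reactant end of the path. The two ends of the path are separated by a 24.3 kcal/mol reaction energy in electronic energy between the minima at the two ends of the path at ωB97M-V/def2-TZVP//B3LYP-D3(BJ)/def2-SVP in the gas phase.

B: How high is the climb?

A: The step comes with a barrier of 70.1 kcal/mol in electronic energy above the minimum at the reactant end of the path at ωB97M-V/def2-TZVP//B3LYP-D3(BJ)/def2-SVP in the gas phase. Against that height, the blind forecast of 55.0 kcal/mol for the barrier in electronic energy above the minimum at the reactant end of the path at ωB97M-V/def2-TZVP//B3LYP-D3(BJ)/def2-SVP in the gas phase lies 15.1 kcal/mol under the calculated value.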